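Take the labelled atoms in `O=C1CC[N+:5](=[CH2:4])[N-:3]1.CN(C)C(=O)[C:2]#[CH:7]>>CN(C)C(=O)[C:2]1=[CH:7][CH2:4][N:5]2CCC(=O)[N:3]21`: which bonds between C4, C7, N3 and C2 have to be made, and which broken?

As drawn, from left to right, this step is a 1,3-dipolar cycloaddition of an azomethine imine to an alkyne.

Two bonds form, C4-C7 and N3-C2. C4-N5 drops to a single bond, and C7-C2 drops from a triple bond to a double bond. Of the bonds drawn on the left, none breaks.

What are the two molecules on the left? The azomethine imine `[CH2:4]=[N+:5]1CCC(=O)[N-:3]1` is a five-membered ring with two adjacent nitrogens and a carbonyl group. N5 bears the formal positive charge and is double-bonded to C4, a methylene end outside the ring. N3 bears the formal negative charge and is bonded to the carbonyl carbon of the ring. The alkyne `[CH:7]#[C:2]C(=O)N(C)C` is terminal: C7 carries one hydrogen, and C2 carries the dimethylamide group through its carbonyl carbon.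

What stands on the right? The product `CN(C)C(=O)C1=CCN2CCC(=O)N12` is a single neutral molecule of two five-membered rings that share a nitrogen-nitrogen bond, and it has no formal charges.

Which end of the alkyne meets which end of the azomethine imine? The methylene carbon C4 is joined to C7, the carbon with the hydrogen. The negatively charged N3 is joined to C2, the carbon with the dimethylamide group.

For both reaction energies the reactant side's energy is taken off the product side's: a difference between the separate, relaxed molecules of the two sides; the level is B3LYP-D3(BJ)/def2-SVP in the gas phase, for geometries and harmonic frequencies too; the class is one in which two molecules become one; each species counts as an ideal gas at 1 atm, 298.15 K.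

This step's reaction energy: -61.8 kcal/mol in electronic energy, -42.8 kcal/mol in free energy; the correction is +19.0 kcal/mol.

Two molecules end as one, so free motion has turned into vibration: the entropy term alone comes to +15.5 kcal/mol; zero-point energy and thermal enthalpy make up the other +3.5 kcal/mol of the correction.

Over all 22,021 computed steps in which two molecules become one, whatever their class, none larger than 28 non-hydrogen atoms, the corrections have their median at +18.1 kcal/mol; +16.1 kcal/mol to +19.7 kcal/mol holds four in five; for a step whose class is not counted, that gives: electronic reaction energy plus 18.1 kcal/mol, margin 2.0 kcal/mol. That margin comes from the classes counted, most of them cycloadditions, and does not hold for every class: many steps that join two molecules add only about 15 kcal/mol.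

+18.1 kcal/mol is the median correction of 137 counted steps of this one class; four in five of them lie from +16.6 kcal/mol to +19.4 kcal/mol; the step told here stands inside that range.

The reaction energy in free energy of a further step of this class is estimated by its electronic reaction energy plus 18.1 kcal/mol, the margin being 1.5 kcal/mol, that range's farthest reach from its median; what the margin covers is the correction's spread, not the error of a reaction energy.

Here the rule by the count of molecules yields -43.7 kcal/mol and the calculation -42.8 kcal/mol: a gap of 0.9 kcal/mol, inside that rule's margin of 2.0 kcal/mol.

The class's rule yields -61.8 kcal/mol plus 18.1 kcal/mol, that is -43.7 kcal/mol, and leaves 0.9 kcal/mol to the computed -42.8 kcal/mol: inside the class's margin of 1.5 kcal/mol; the two estimates are equally close.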